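The forecaster thought at once of a shift of a carbon group between neighbours. Look at the structures yourself before we hear the rest. The reactant is `O=[C:3](O)[CH2:1][N:2]=[O:8]` and the product is `O=[C:3](O)[N+:2]([O-:8])=[CH2:1]`. In the reactant the carboxyl carbon C3 is bonded to the methylene carbon C1, and C1 is bonded to the nitroso nitrogen N2. In the product C3 is bonded to N2. So C1-C3 breaks and C3-N2 forms. As drawn, C1-N2 rises to a double bond and N2-O8 drops to a single bond. What ring do the reacting atoms make at the saddle point? A ring of three atoms: C1, N2 and C3.

Now the reasoning from the structures alone. The forecaster pictured C3 as a bridge bound in part to both of its partners. It reasoned that the carbon-carbon single bond would have to be given up to a large degree before the new carbon-nitrogen bond could pay anything back. It thought, mistakenly, that the migrating carbon would have no good orbital to take up the developing charge; in fact a carboxyl carbon can accept electron density into its carbonyl π* orbital. The forecaster judged that the small ring would add to the cost. Some relief was expected from the nitroso group, whose oxygen should take up the charge growing on nitrogen. On these arguments the forecaster expected a barrier in the range that it held to be usual for neutral shifts of a carbon group. The forecaster reasoned that bond making and bond breaking should be roughly balanced at the saddle point. It guessed a stretched C1-C3 and a forming C3-N2 of nearly equal length, and it expected the latter to be slightly the shorter, since a carbon-nitrogen bond at rest should be shorter than a carbon-carbon one.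

What does the calculation give? Geometry comes before energy. The saddle point shows lengths of 1.85 Å for C3-N2 and 2.02 Å for C1-C3 at the transition state. You will want bond orders next, and you need to know what they mean: the bond orders are of Wiberg's kind, in the IAO basis and the charges are IAO charges, at B3LYP-D3(BJ)/def2-SVP on the data set's geometries. The calculation gives C3-N2 with a bond order of 0.39 at the transition state and C1-C3 with a bond order of 0.37. The two bonds that keep their partners stand beside them, C1-N2 with a bond order of 1.30 and N2-O8 with a bond order of 1.54. On how far each has come: C3-N2 has made 48% of its change in bond order, and C1-C3 has made 60% of its change in bond order. On the pair: the two forming and breaking bonds have made 54% of their change in bond order on average.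

How high is the saddle point? A convention is needed here: energies are given in electronic energy at B3LYP-D3/TZVP in the gas phase, unless something else is named, and a barrier is counted from the reactant as the data set optimised it on its own. The energies are the RGD1 data set's own, at B3LYP-D3/TZVP; the set assigned the saddle point to this reaction with a trained classifier and reports no path followed from it at a DFT level; bond orders and charges are ours, at B3LYP-D3(BJ)/def2-SVP on the data set's geometries. The calculation gives a barrier of 46.0 kcal/mol in electronic energy at B3LYP-D3/TZVP in the gas phase (above the reactant as the data set optimised it on its own). Between the two sides it gives a reaction energy of 1.6 kcal/mol in electronic energy at B3LYP-D3/TZVP in the gas phase (between the molecules of the two sides, each as the data set optimised it on its own). For the way back it gives a reverse barrier of 44.4 kcal/mol in electronic energy at B3LYP-D3/TZVP in the gas phase (above the product as the data set optimised it on its own).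

Now take the guesses one at a time. On the height: the blind forecast of 48.0 kcal/mol for the barrier in electronic energy at B3LYP-D3/TZVP in the gas phase (above the reactant as the data set optimised it on its own) came out 2.0 kcal/mol too high, which counts as a hit. On the forming bond: the blind forecast of 1.95 Å for C3-N2 at the transition state came out 0.10 Å too long, which counts as a hit. On the breaking bond: the forecast of 2.00 Å for C1-C3 came out 0.02 Å too short, which counts as a hit. On the position of the saddle point: the blind forecast that the transition state would be central holds: the transition state is central.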